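In the reaction `N[CH2:1][CH:8](O)[N:5]=[O:7]>>N[CH2:1]/[N+:5]([O-:7])=[CH:8]\O`, the bond C1-N5 forms and the bond C8-C1 breaks. A class here gathers steps in which the same bonds change; in this step a carbon-nitrogen bond forms, a carbon-carbon bond breaks, a carbon-nitrogen single bond becomes a double bond and a nitrogen-oxygen double bond becomes a single bond; its fellow members are steps that start from one molecule, from a public data set, recomputed here. The class takes in which changing bonds share an atom and leaves out all else in a structure; in size the members go up to 9 non-hydrogen atoms. The reactant is an amino alcohol bearing a nitroso group, a chain of two carbons. C8 carries a hydrogen, a hydroxyl group, the nitroso nitrogen N5 and the methylene carbon C1. The other heavy substituent on C1 is the amino group. N5 is joined to C8 by a single bond and to O7 by a double bond, and neither N5 nor O7 has a formal charge. The product is an isomer of the reactant, formed from the one molecule with no atom gained or lost. Its two carbons are linked through N5 alone. C8-N5 rises to a double bond and N5-O7 drops to a single bond. The product is a nitrone: N5 bears a formal positive charge, O7 a formal negative charge, C8 a hydrogen and the hydroxyl group, and C1 the amino group. At the saddle point, three of the four labelled atoms form a ring and the other labelled atom lies outside it. The geometries come from B3LYP-D3(BJ)/def2-SVP; the barriers, electronic energies in the gas phase, count from the minimum at the reactant end of the path. The barrier of this step: 35.9 kcal/mol at B3LYP-D3(BJ)/def2-SVP; 42.3 kcal/mol at ωB97M-V/def2-TZVP; the move, +6.4 kcal/mol. Eight of ten of the 33 steps of its class computed alike show a move between +2.6 kcal/mol and +5.7 kcal/mol, with a median of +4.0 kcal/mol: this step lies over the upper end of that span. Take the barrier at B3LYP-D3(BJ)/def2-SVP of a next step computed alike and add the median of its class; the barrier at ωB97M-V/def2-TZVP should lie within 1.7 kcal/mol of that: eight of ten or more of the counted steps lay inside. With nothing added this step's barriers at B3LYP-D3(BJ)/def2-SVP and at ωB97M-V/def2-TZVP lie 6.4 kcal/mol apart; adding the median gives 39.9 kcal/mol and leaves 2.4 kcal/mol: outside the allowance. This step belongs to the 33 steps counted.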